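`CC[C:2](C1CC1)=[O+:5][BH-:4](C)C`

An ethyl group and a cyclopropyl group sit on C2, the carbon drawn with a double bond to O5, in the step `CC[C:2](C1CC1)=[O+:5][BH-:4](C)C>>CC[C@@H:2](C1CC1)[O:5][B:4](C)C`. The step drawn here, read from left to right, is a hydride shift from boron to carbon in the Lewis adduct of a borane and a carbonyl compound.

What stands at the reacting atoms of the reactant? C2 has three neighbours: the methylene carbon of the ethyl group, one ring carbon of the cyclopropyl group, and O5. O5 carries a formal positive charge and has two neighbours, C2 and B4. B4 carries a formal negative charge and has four neighbours: O5, two methyl groups and H4. The two formal charges stand on adjacent atoms. The cyclopropyl group is a three-membered carbon ring, drawn intact on both sides of the arrow.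

How are the atoms that react linked to one another? From H4, the path along the drawn bonds runs through B4 and O5 to C2, three bonds in all. One molecule stands on each side of the arrow, and no atom joins or leaves.

Which bonds change? H4-C2 forms. B4-H4 breaks. C2-O5 drops to a single bond. B4-O5 is drawn as a single bond on both sides.

What is new in the product? C2 now bears the former H4 as its fourth group, beside the ethyl group, the cyclopropyl group and O5, and it is drawn as a stereocentre with one defined configuration. O5 has lost its formal charge and B4 likewise, and B4 now has three neighbours: O5 and the two methyl groups.

B3LYP-D3(BJ)/def2-SVP, gas phase, for energies, geometries and harmonic frequencies alike; in this class one molecule passes through the saddle point, and both barriers count from the reactant at its lowest located minimum. The energy that vibrations keep at absolute zero, the zero-point energy, differs between starting point and saddle point: that difference is added. This reaction's barrier: 14.4 kcal/mol in electronic energy, 13.7 kcal/mol with zero-point energy; the correction is -0.7 kcal/mol. 177 reactions counted for the class: a median correction of -0.9 kcal/mol, four in five between -1.2 kcal/mol and -0.7 kcal/mol. Among these reactions a correction of -0.9 kcal/mol brought the electronic barrier to the one with zero-point energy, within a margin of 0.3 kcal/mol, in at least four cases in five. Here: 13.5 kcal/mol with the median correction, 13.7 kcal/mol by the calculation: 0.2 kcal/mol apart, inside the margin.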